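I start with what the forecaster could see. It had the two drawn molecules, the product, the list of bonds that change, the level and the medium. It had no energy, no length, no bond order. I want to go the same way before I look at any number.

The structures come before anything else. Partner A is `[CH2:7]=[CH:8][C:3](=[CH2:6])C#N`, which bears C3, C6, C7 and C8, and partner B is `C[N:5]=[O:2]`, which bears O2 and N5. The whole change is `N#C[C:3]([CH:8]=[CH2:7])=[CH2:6].C[N:5]=[O:2]>>C[N:5]1[CH2:6][C:3](C#N)=[CH:8][CH2:7][O:2]1`. I read off the atoms. C3 carries the cyano group. C6 is the methylene end attached to C3. C8 sits next to C3, and C7 is the methylene end beyond C8. In the other molecule N5 carries a methyl group and is doubly bonded to O2.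

What has to happen? C6-N5 forms. C7-O2 forms. Those are the two new bonds. C3-C8 rises to a double bond. C6-C3 drops to a single bond. C8-C7 drops to a single bond. N5-O2 drops to a single bond. The product `CN1CC(C#N)=CCO1` is a ring of six atoms as drawn. At the saddle point the reacting atoms also form a ring of six, and the approach is endo.

Now the forecast. The forecaster reasoned that the cyano group would pull electron density out of the four-carbon partner. It thought that this could slow a cycloaddition. The forecaster argued that the nitroso group should have a low empty orbital, so the pairing should stay workable. It reasoned that the cost of bringing two molecules together should be added to the climb. From these points the forecaster guessed its free-energy barrier.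

On the lengths, the forecaster expected the two new bonds to close unevenly. It thought that the bond to nitrogen should overlap better and run ahead. It reasoned that the bond to oxygen should trail, since oxygen was thought to be the more electronegative end and that bond the weaker one. The guessed length to nitrogen would therefore be the shorter of the two.

On position, the forecaster reasoned that two new sigma bonds would be paid for with weak pi bonds. It expected heat to be released and expected the saddle point to come early on the path.

That is the forecast. I move on to the calculation and begin with geometry. I ask how close C6 and N5 have come. The optimised saddle point has C6-N5 measuring 2.00 Å at the transition state. The forecast of 2.10 Å for C6-N5 is 0.10 Å longer than the calculated value and counts as a hit. For scale, the finished ring has C6-N5 measuring 1.45 Å at the product end of the path.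

Next the other contact. Here I find C7-O2 measuring 2.75 Å at the transition state. As to this length, the forecast of 2.40 Å for C7-O2 is 0.35 Å shorter than the calculated value. The path ends with C7-O2 measuring 1.42 Å at the product end of the path.

Lengths are one measure. Bond orders are another, and I need a convention for them: charges are IAO charges and bond orders are Wiberg bond orders in the IAO basis, at B3LYP-D3(BJ)/def2-SVP. On that scale, C6-N5 has covered 37% of the way to its product bond order at the transition state. For the second bond, C7-O2 has covered 9% of the way to its product bond order. I also want both at once, and on average the two forming bonds stand at 23% of their change in bond order. Where on the path does that put the saddle point? The blind forecast that the transition state would be early holds: the saddle point is early.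

I look at what each partner pays to reach this geometry. A convention for energies comes before that: barriers are counted from the separated molecules; unless something else is named they are given in free energy (harmonic, 1 M), in the gas phase, at ωB97M-V/def2-TZVP//B3LYP-D3(BJ)/def2-SVP. Then the bending: the electronic distortion energy of partner A at B3LYP-D3(BJ)/def2-SVP in the gas phase, 9.0 kcal/mol, is larger than that of partner B, 1.6 kcal/mol. Against this stands an electronic interaction energy of -9.9 kcal/mol between the two distorted partners at the transition state at B3LYP-D3(BJ)/def2-SVP in the gas phase.

The end of the path is next. The computed balance is a reaction energy of -19.5 kcal/mol in free energy (harmonic, 1 M) between the separate, relaxed molecules of the two sides at ωB97M-V/def2-TZVP//B3LYP-D3(BJ)/def2-SVP in the gas phase.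

One question is left. How high is the climb? The calculation finds a barrier in free energy (harmonic, 1 M) above the separated molecules at ωB97M-V/def2-TZVP//B3LYP-D3(BJ)/def2-SVP in the gas phase that comes to 22.3 kcal/mol. On the height, the blind forecast of 21.0 kcal/mol for the barrier in free energy (harmonic, 1 M) above the separated molecules at ωB97M-V/def2-TZVP//B3LYP-D3(BJ)/def2-SVP in the gas phase lies 1.3 kcal/mol under the calculated value and counts as a hit.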